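Look at the bonds: in `[CH:2]#[CH:3].C[B:6](Cl)[Cl:8]>>C[B:6](Cl)/[CH:2]=[CH:3]\[Cl:8]`, C2-B6 and C3-Cl8 have to be made, and B6-Cl8 has to be broken. As drawn, from left to right, this step is a haloboration of an alkyne, boron and the halogen adding to one side over four centres. What do you start from? The alkyne `[CH:2]#[CH:3]` is ethyne: C2 and C3 are joined by a triple bond, and each carries one hydrogen. In the borane `C[B:6](Cl)[Cl:8]`, B6 carries a methyl group and two chlorine atoms, and Cl8 is one of those two. What do you find at each end of the product `C[B:6](Cl)/[CH:2]=[CH:3]\[Cl:8]`? C2 carries a hydrogen and B6, which still holds its methyl group and the other chlorine atom. C3 carries a hydrogen and Cl8. C2-C3 is a double bond there, with B6 and Cl8 drawn on the same side of it. The level is B3LYP-D3(BJ)/def2-SVP throughout, and the kind of energy is electronic; every structure stays as optimised in the gas phase; a solvent model changes the energy alone; a barrier is counted from the separated molecules. For this step the calculation gives a barrier of 16.7 kcal/mol in the gas phase and of 14.1 kcal/mol in a conductor-like polarizable continuum model of acetonitrile: a change of -2.6 kcal/mol. Across the 56 steps counted in this class, a median shift of -3.3 kcal/mol is found, and a span of -5.6 kcal/mol to -1.0 kcal/mol for eight of ten; this step, itself counted, lies within that span. When a further step of the class is taken up, the barrier in the gas phase less 3.3 kcal/mol serves as the estimate of the one in the conductor-like model of acetonitrile; the margin that goes with the estimate is 2.3 kcal/mol, the farthest that the span runs from its median; that margin is on the change of medium alone; more than half of the median shift is margin here (2.3 kcal/mol of 3.3 kcal/mol): the direction carries to a further step, the size much less so. On the present step 16.7 kcal/mol less 3.3 kcal/mol comes out at 13.4 kcal/mol, beside 14.1 kcal/mol computed in the conductor-like model of acetonitrile; the gap, 0.7 kcal/mol, lies inside the margin; without the 3.3 kcal/mol of the rule the gap is 2.6 kcal/mol.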